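`C[N+:3](=[CH2:5])[CH-:2]/[CH:9]=[CH:4]\[CH3:6]`

The bonds to be made and broken, H6-C5 and H6-C6, belong to the reaction `C[N+:3](=[CH2:5])[CH-:2]/[CH:9]=[CH:4]\[CH3:6]>>C[N:3]([CH3:5])/[CH:2]=[CH:9]\[CH:4]=[CH2:6]`.

The step drawn here, read from left to right, is a [1,6] shift of hydrogen from a methyl group, cis to the dipole on the far carbon of the vinyl group, to the methylene end of a vinyl azomethine ylide, giving an N-methyl-1-aminodiene.

What is the reactant? Its N3 carries a formal positive charge and three carbon substituents: the methyl group, the methylene carbon C5, held by a double bond, and C2, which carries a formal negative charge. C2 is joined to C9, and C9 is double-bonded to C4. C4 bears C6, the methyl carbon that holds H6.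

Which other bonds change? C6-C4 rises to a double bond, C4-C9 drops to a single bond, C9-C2 rises to a double bond, and N3-C5 drops to a single bond.

What is new in the product? C5 is a methyl carbon bearing the former H6, C6 is the terminal methylene carbon of the diene, and N3 is a neutral amine nitrogen.

Measured from the reactant at its lowest located minimum, the two barriers share one level, B3LYP-D3(BJ)/def2-SVP in the gas phase, which also gave geometries and harmonic frequencies; in this class one molecule passes through the saddle point.

A barrier with zero-point energy is the electronic barrier plus the change in the energy that vibrations retain at absolute zero.

In electronic energy the barrier is 6.3 kcal/mol, with zero-point energy 4.9 kcal/mol: this step's correction comes to -1.4 kcal/mol.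

127 steps counted for the class: a median correction of -1.6 kcal/mol, four in five between -2.1 kcal/mol and -1.2 kcal/mol; this step's correction lies inside that range.

A margin of 0.5 kcal/mol around the electronic barrier less 1.6 kcal/mol took in at least four in five of these steps: keep it for a further step.

Checked on this step itself: 4.7 kcal/mol from the rule, 4.9 kcal/mol from the calculation, a distance of 0.2 kcal/mol, inside the margin.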